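`[CH:4]#[CH:9].c1cc(O[BH:8]Oc2ccoc2)co1`

At B8 of `c1cc(O[BH:8]Oc2ccoc2)co1` stand H8 and two oxygen atoms, and each of these oxygen atoms leads on to a furan ring. Each ring holds four carbons and one oxygen, and the oxygen on boron is attached to a ring carbon whose two ring neighbours are both carbons. The other reactant, `[CH:4]#[CH:9]`, is ethyne: C4 and C9 are joined by a triple bond, and each bears one hydrogen atom. Written as one equation, the step is `[CH:4]#[CH:9].c1cc(O[BH:8]Oc2ccoc2)co1>>c1cc(O[B:8](Oc2ccoc2)[CH:4]=[CH2:9])co1`. As drawn, from left to right, this step is a hydroboration of an alkyne by a free monomeric borane, boron and hydrogen adding to one side over four centres. The product, `c1cc(O[B:8](Oc2ccoc2)[CH:4]=[CH2:9])co1`, is a single molecule that holds all the atoms of both reactants, a boron compound with an ethenyl group at boron where the borane has hydrogen. Two bonds are new on this side. C4-B8 forms, and it joins one ethyne carbon to boron. C9-H8 forms, and it joins the other ethyne carbon to the hydrogen from boron. One bond is gone: B8-H8 breaks, and H8 passes from B8 to C9. C4-C9 is a triple bond in the reactant and a double bond in the product. Boron has three neighbours on each side of the arrow: H8 and two oxygen atoms in the reactant, C4 and two oxygen atoms in the product. In the product, C4 carries B8 and one hydrogen, and C9 carries two hydrogens, the former H8 among them. The comparison is of electronic energies in the gas phase; a reaction energy is the difference between the separate, relaxed molecules of the two sides; the two levels differ in how the energy is computed, not in the structures: the geometries are those of B3LYP-D3(BJ)/def2-SVP. The reaction energy of this step is -48.7 kcal/mol at M06-2X/def2-TZVP, -50.4 kcal/mol at ωB97M-V/def2-TZVP; the shift is -1.7 kcal/mol. For this class (104 counted steps), the shift has a median of -1.9 kcal/mol, eight of ten from -2.3 kcal/mol to -1.4 kcal/mol; this step, one of those counted, lies inside that span. Given a further step of the class, the reaction energy at ωB97M-V/def2-TZVP is estimated as the one at M06-2X/def2-TZVP less 1.9 kcal/mol, allowing 0.5 kcal/mol, as far as that span reaches from the median; what the margin covers is the shift's spread among the counted steps, not the error of either level. Worked on this step, -48.7 kcal/mol less 1.9 kcal/mol makes -50.6 kcal/mol, where ωB97M-V/def2-TZVP gives -50.4 kcal/mol; the two values lie 0.2 kcal/mol apart, inside the margin.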